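`COC(=O)[C:5](C#N)=[N+:4]=[N-:3].COC[C:7](C)=[S:6]`

Five atoms, C5, N4, N3, C7 and S6, make up the ring in which the bonds change in `COC(=O)[C:5](C#N)=[N+:4]=[N-:3].COC[C:7](C)=[S:6]>>COC[C@@:7]1(C)[N:3]=[N:4][C@@:5](C#N)(C(=O)OC)[S:6]1`. As drawn, from left to right, this step is a 1,3-dipolar cycloaddition of a diazo compound to a thiocarbonyl group.

What must change within those five atoms? The diazo carbon C5 carries the ester group and the cyano group, and in the product it is joined to sulfur: C5-S6 forms. The end nitrogen N3 becomes joined to the thiocarbonyl carbon C7, which carries a methyl group and a methoxymethyl group: N3-C7 forms. On the product side, C5-N4 drops to a single bond, and S6-C7 drops to a single bond. The drawn product `COC[C@@]1(C)N=N[C@@](C#N)(C(=O)OC)S1` holds a ring of sulfur, two carbons and two nitrogens joined to each other.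

How high is the pass on the way there? Here the level is ωB97M-V/def2-TZVP//B3LYP-D3(BJ)/def2-SVP in the gas phase, energies are told in electronic energy and a barrier is measured from the separated molecules, save where something else is named. For this saddle point the calculation arrives at a barrier of 14.8 kcal/mol in electronic energy above the separated molecules at ωB97M-V/def2-TZVP//B3LYP-D3(BJ)/def2-SVP in the gas phase.

From where can that height be counted? The two molecules apart are one starting point. The complex of the two partners is a second one, and the same saddle point carries a barrier of 18.9 kcal/mol in electronic energy above the complex of the two partners at ωB97M-V/def2-TZVP//B3LYP-D3(BJ)/def2-SVP in the gas phase. Counted from the complex of the two partners the barrier in electronic energy at B3LYP-D3(BJ)/def2-SVP in the gas phase is 8.5 kcal/mol higher than counted from the separated molecules. Keep basis-set superposition in mind: with a double-zeta basis, partners that sit close use each other's basis functions, so the complex and the saddle point both come out a few kcal/mol too low relative to the separated molecules.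

What becomes of the number when the structures stay and the method changes? Level after level on the same structures (the saddle point and the minima on both sides, from B3LYP-D3(BJ)/def2-SVP), the barrier in electronic energy above the separated molecules in the gas phase reads 8.0 kcal/mol at B3LYP-D3(BJ)/def2-SVP, 8.7 kcal/mol at B3LYP-D3(BJ)/6-31G(d), 13.8 kcal/mol at M06-2X/6-311+G(d,p), 16.6 kcal/mol at M06-2X/def2-TZVP and 14.8 kcal/mol at ωB97M-V/def2-TZVP. Each of these values can be set against the one from the method that produced the geometries. Going from B3LYP-D3(BJ)/def2-SVP to B3LYP-D3(BJ)/6-31G(d)//B3LYP-D3(BJ)/def2-SVP, in electronic energy in the gas phase, moves the barrier, counted from the separated molecules, by 0.7 kcal/mol: the two values count as about the same. Going from B3LYP-D3(BJ)/def2-SVP to M06-2X/6-311+G(d,p)//B3LYP-D3(BJ)/def2-SVP, in electronic energy in the gas phase, raises the barrier, counted from the separated molecules, by 5.8 kcal/mol. Going from B3LYP-D3(BJ)/def2-SVP to M06-2X/def2-TZVP//B3LYP-D3(BJ)/def2-SVP, in electronic energy in the gas phase, raises the barrier, counted from the separated molecules, by 8.6 kcal/mol.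

What does a surrounding continuum do to the barrier? Two solvents enter, each through two continuum models. Going from the gas phase to a conductor-like polarizable continuum model of acetonitrile at B3LYP-D3(BJ)/def2-SVP, in electronic energy, raises the barrier, counted from the separated molecules, by 2.6 kcal/mol, and going from the gas phase to the SMD (solvation model based on density) continuum model of acetonitrile at B3LYP-D3(BJ)/def2-SVP, in electronic energy, raises the barrier, counted from the separated molecules, by 1.9 kcal/mol. Going from the gas phase to a conductor-like polarizable continuum model of toluene at B3LYP-D3(BJ)/def2-SVP, in electronic energy, raises the barrier, counted from the separated molecules, by 1.5 kcal/mol, and going from the gas phase to the SMD (solvation model based on density) continuum model of toluene at B3LYP-D3(BJ)/def2-SVP, in electronic energy, raises the barrier, counted from the separated molecules, by 1.4 kcal/mol.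

Where does the step lead, once both new bonds stand in the ring? The step comes with a -16.8 kcal/mol reaction energy in electronic energy between the minima at the two ends of the path at ωB97M-V/def2-TZVP//B3LYP-D3(BJ)/def2-SVP in the gas phase. The same path comes with a -8.3 kcal/mol reaction energy in electronic energy between the minima at the two ends of the path at B3LYP-D3(BJ)/def2-SVP in the gas phase.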